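Question: for the step `CC(C)[C:9](=[N:6]\C)/[CH:8]=[C:4](/C)[O:2][C:3](C)=O>>CC(C)/[C:9]([N:6](C)[C:3](C)=O)=[CH:8]/[C:4](C)=[O:2]`, how high is the barrier, what is the reaction energy, and how far do these numbers differ from level to level?

Answer: C9 carries an isopropyl group and is doubly bonded to N6, which bears a methyl group. C9 is also joined to C8, a carbon with one hydrogen, and C8 is doubly bonded to C4. C4 carries a methyl group and O2. O2 bears an acetyl group through C3, a carbon that holds a methyl group and a carbonyl oxygen. O2 and N6 are therefore the two atoms that compete for C3 across the arrow. N6-C3 forms and O2-C3 breaks. C9-C8 rises to a double bond, and C4-O2 rises to a double bond. N6-C9 drops to a single bond, and C8-C4 drops to a single bond.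

As drawn, from left to right, this step is a 1,5-shift of an acyl group from oxygen to nitrogen.

How high is the saddle point, and how far apart do the two sides lie? The level is B3LYP-D3(BJ)/def2-SVP in the gas phase and the energies are given in electronic energy, unless something else is named; a barrier is counted from the reactant at its lowest located minimum. The saddle point and the minima on both sides were optimised at this level, and each of the other levels is a single point on those structures. The calculation finds a barrier of 5.7 kcal/mol in electronic energy above the reactant at its lowest located minimum at B3LYP-D3(BJ)/def2-SVP in the gas phase. Between the two sides stands a -12.0 kcal/mol reaction energy in electronic energy between the separate, relaxed molecules of the two sides at B3LYP-D3(BJ)/def2-SVP in the gas phase.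

What do the other levels give? The next one has the same basis set and drops the dispersion term. Its single point yields a barrier of 6.6 kcal/mol in electronic energy above the reactant at its lowest located minimum at B3LYP/def2-SVP//B3LYP-D3(BJ)/def2-SVP in the gas phase. Beside that barrier comes a -10.2 kcal/mol reaction energy in electronic energy between the separate, relaxed molecules of the two sides at B3LYP/def2-SVP//B3LYP-D3(BJ)/def2-SVP in the gas phase. At B3LYP-D3(BJ)/def2-SVP, in electronic energy, the D3(BJ) dispersion term moves the barrier, counted from the reactant at its lowest located minimum, by 0.9 kcal/mol, which counts as about the same.

The basis set changes next. The single point there comes to a barrier of 7.5 kcal/mol in electronic energy above the reactant at its lowest located minimum at B3LYP/6-31G(d)//B3LYP-D3(BJ)/def2-SVP in the gas phase. With it goes a -8.9 kcal/mol reaction energy in electronic energy between the separate, relaxed molecules of the two sides at B3LYP/6-31G(d)//B3LYP-D3(BJ)/def2-SVP in the gas phase. In electronic energy in the gas phase, the change from B3LYP-D3(BJ)/def2-SVP to B3LYP/6-31G(d)//B3LYP-D3(BJ)/def2-SVP raises the barrier, counted from the reactant at its lowest located minimum, by 1.8 kcal/mol.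

Then the functional changes, on the original basis set. This single point yields a barrier of 6.5 kcal/mol in electronic energy above the reactant at its lowest located minimum at ωB97X-D/def2-SVP//B3LYP-D3(BJ)/def2-SVP in the gas phase. Next to it stands a -13.1 kcal/mol reaction energy in electronic energy between the separate, relaxed molecules of the two sides at ωB97X-D/def2-SVP//B3LYP-D3(BJ)/def2-SVP in the gas phase. In electronic energy in the gas phase, the change from B3LYP-D3(BJ)/def2-SVP to ωB97X-D/def2-SVP//B3LYP-D3(BJ)/def2-SVP moves the barrier, counted from the reactant at its lowest located minimum, by 0.8 kcal/mol, which counts as about the same.

The remaining level keeps that functional and changes the basis set. Its single point comes to a barrier of 6.8 kcal/mol in electronic energy above the reactant at its lowest located minimum at ωB97X-D/6-311+G(d,p)//B3LYP-D3(BJ)/def2-SVP in the gas phase. Alongside it the calculation has a -13.1 kcal/mol reaction energy in electronic energy between the separate, relaxed molecules of the two sides at ωB97X-D/6-311+G(d,p)//B3LYP-D3(BJ)/def2-SVP in the gas phase. In electronic energy in the gas phase, the change from B3LYP-D3(BJ)/def2-SVP to ωB97X-D/6-311+G(d,p)//B3LYP-D3(BJ)/def2-SVP raises the barrier, counted from the reactant at its lowest located minimum, by 1.1 kcal/mol.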